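Student: For this step, `Clc1cc2c(cc1)CN(C(=O)c1[c:3]([cH:5][c:10](O)c(C(C)C)c1)[O:7][C:8]([CH:2]=[CH2:9])(C)C)C2>>[C@H:5]1([CH2:9][CH:2]=[C:8](C)C)[C:10](=C(C=C(C(N2Cc3cc(Cl)ccc3C2)=O)[C:3]1=[O:7])C(C)C)O`, how high is the barrier, and how long are C9-C5 and C8-O7 at the transition state?

Tutor: At first sight, the forecaster reasoned that the step must give up the benzene ring of the reactant, and that this cost should weigh on the barrier. Read left to right, the step is the Claisen rearrangement of an allyl aryl ether.

Let us read the drawings. In the reactant O7 links the ring carbon C3 to C8, which carries two methyl groups and a vinyl group made of C2 and C9. C5 is the ring carbon beside C3 that bears hydrogen, and its other neighbour C10 carries a hydroxyl group. In the product C9-C5 forms and C8-O7 breaks. O7-C3 turns into a double bond, C2-C8 becomes a double bond, and C9-C2 turns into a single bond.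

The forecaster reasoned that an ether without the two methyl groups on C8 would need a higher barrier. It argued that these groups make C8-O7 a weak tertiary, allylic bond, and that positive charge and radical character at C8 should be well stabilized. It thought that this should lower the barrier. The forecaster assumed that the hydroxyl group on C10 would make C5 electron-rich and help it attack.

The forecaster pictured a dissociative transition state, with bond breaking ahead of bond forming. It reasoned that the two methyl groups should push that structure toward a loose allyl-phenoxy-like form. It expected C8-O7 to be stretched beyond the unsubstituted case. It expected C9-C5 to be long too, since the terminal methylene should need only a loose approach while the ring keeps its character.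

Now to the calculation. The origin of the energies and geometries is OrbMol v2, a neural network potential. Gas-phase electronic energy is meant, counted from the starting minimum. For this step the calculation arrives at a 31.5 kcal/mol barrier. The blind guess of 29.0 kcal/mol for the barrier lies 2.5 kcal/mol under the calculated value. Next comes a reaction energy that comes to 8.0 kcal/mol from one end of the path to the other. The barrier rests on a single starting conformer.

Turning to the bonds, GFN2-xTB gave the Wiberg bond orders. Around the ring, the computation returns a bond order of 1.18 for C3-C5 in the transition state and a bond order of 1.25 for C5-C10, along with a bond order of 1.44 for O7-C3. In the three-carbon unit there are a bond order of 1.40 for C2-C8 and a bond order of 1.49 for C9-C2. The two bonds that break and form carry a bond order of 0.24 for C8-O7 and a bond order of 0.33 for C9-C5.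

The ether bond shows C8-O7 of length 1.46 Å at the start of the path and C8-O7 measuring 2.16 Å at the saddle point. The guess of 2.35 Å for C8-O7 is 0.19 Å longer than the calculated value. The new carbon-carbon bond has C9-C5 measuring 1.57 Å in the path's last minimum and C9-C5 measuring 2.19 Å at the saddle. The guess of 2.50 Å for C9-C5 is 0.31 Å longer than the calculated value. The potential stands in for ωB97M-V in def2-TZVPD. The energy of the saddle point was lowered by three tenths of a kcal/mol, a shift fitted to DFT on like steps.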